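A: The bonds come straight from the drawing, `O=[C:8]1[CH:4]=[CH:5][C@:3]1(F)C1OCCO1>>O=[C:8]=[CH:4]/[CH:5]=[C:3](/F)C1OCCO1`. C8-C3 breaks. C8-C4 rises to a double bond, C5-C3 rises to a double bond, and C4-C5 drops to a single bond.

B: Which atoms carry what?

A: C8 carries the carbonyl oxygen on both sides. C3 carries the fluorine and a five-membered ring with two oxygens, and on the left it is a drawn stereocentre. On the right, C8 is bonded to its oxygen and to C4 by two double bonds, and an open chain runs on to C3. The four-membered ring of the reactant is gone.

B: Name the step.

A: As drawn, from left to right, this step is an electrocyclic ring opening of a cyclobutenone to a vinylketene.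

B: Then I have four questions. How high does the saddle point lie? How much does that height depend on the level applied to the same structures? Does the medium touch it? And where does the step end?

A: The convention comes first: barriers are counted from the reactant at its lowest located minimum; unless something else is named they are given in electronic energy, in the gas phase, at ωB97M-V/def2-TZVP//B3LYP-D3(BJ)/def2-SVP. With that settled, the calculation finds a barrier in electronic energy above the reactant at its lowest located minimum at ωB97M-V/def2-TZVP//B3LYP-D3(BJ)/def2-SVP in the gas phase that comes to 28.1 kcal/mol.

B: Hold the geometries and change the level. What comes out?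

A: Keeping the structures of the saddle point and of the minima on both sides as B3LYP-D3(BJ)/def2-SVP gave them, the barrier in electronic energy above the reactant at its lowest located minimum in the gas phase is 24.2 kcal/mol at B3LYP-D3(BJ)/def2-SVP, 28.3 kcal/mol at M06-2X/6-31G(d), 27.3 kcal/mol at M06-2X/def2-TZVP, 29.4 kcal/mol at ωB97X-D/def2-SVP and 28.1 kcal/mol at ωB97M-V/def2-TZVP.

B: Take the geometry's own level as the reference. What about the first comparison?

A: Set against B3LYP-D3(BJ)/def2-SVP, M06-2X/6-31G(d)//B3LYP-D3(BJ)/def2-SVP raises the barrier, counted from the reactant at its lowest located minimum, by 4.2 kcal/mol, both in electronic energy in the gas phase.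

B: Same functional, other basis?

A: Set against B3LYP-D3(BJ)/def2-SVP, M06-2X/def2-TZVP//B3LYP-D3(BJ)/def2-SVP raises the barrier, counted from the reactant at its lowest located minimum, by 3.1 kcal/mol, both in electronic energy in the gas phase.

B: And the third comparison?

A: Set against B3LYP-D3(BJ)/def2-SVP, ωB97X-D/def2-SVP//B3LYP-D3(BJ)/def2-SVP raises the barrier, counted from the reactant at its lowest located minimum, by 5.2 kcal/mol, both in electronic energy in the gas phase.

B: Now the medium. What do the continuum calculations give?

A: Four of them speak to that question. For the first solvent, going from the gas phase to a conductor-like polarizable continuum model of acetonitrile at B3LYP-D3(BJ)/def2-SVP, in electronic energy, moves the barrier, counted from the reactant at its lowest located minimum, by 0.8 kcal/mol, which counts as about the same. Its second model gives this result: going from the gas phase to the SMD (solvation model based on density) continuum model of acetonitrile at B3LYP-D3(BJ)/def2-SVP, in electronic energy, moves the barrier, counted from the reactant at its lowest located minimum, by 1.0 kcal/mol, which counts as about the same.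

B: And the other solvent?

A: Here, going from the gas phase to a conductor-like polarizable continuum model of toluene at B3LYP-D3(BJ)/def2-SVP, in electronic energy, moves the barrier, counted from the reactant at its lowest located minimum, by 0.5 kcal/mol, which counts as about the same. The remaining calculation completes the set: going from the gas phase to the SMD (solvation model based on density) continuum model of toluene at B3LYP-D3(BJ)/def2-SVP, in electronic energy, moves the barrier, counted from the reactant at its lowest located minimum, by 0.7 kcal/mol, which counts as about the same.

B: Where does the step lead, then?

A: The step has a reaction energy in electronic energy between the minima at the two ends of the path at B3LYP-D3(BJ)/def2-SVP in the gas phase that comes to -7.3 kcal/mol. It also has a reaction energy in electronic energy between the minima at the two ends of the path at ωB97M-V/def2-TZVP//B3LYP-D3(BJ)/def2-SVP in the gas phase that comes to -1.6 kcal/mol.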